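`C[CH:5]=[C:7]=O.Fc1cc(F)cc([CH:4]=[O:1])c1>>C[C@H:5]1[C:7](=O)[O:1][C@H:4]1c1cc(F)cc(F)c1`

`C[CH:5]=[C:7]=O.Clc1ccccc1[CH:4]=[O:1]>>C[C@@H:5]1[C:7](=O)[O:1][C@@H:4]1c1ccccc1Cl`

Read from left to right, both reactions drawn here are of one class: each is a [2+2] cycloaddition of a ketene with a carbonyl compound to a beta-lactone.

What stays the same in the 3,5-difluorophenyl member and the 2-chlorophenyl member is the ketene: a chain of C5 and C7 with a terminal oxygen on C7, and on C5 a methyl group and a hydrogen. Its partner in each case is an aromatic aldehyde, with C4 double-bonded to O1 and carrying one hydrogen and a benzene ring. The reacting atoms are the same four in both: C5, C7, C4 and O1. Two bonds form, C5-C4 and C7-O1. Neither reaction breaks a bond outright. C5-C7 drops to a single bond, and C4-O1 drops to a single bond. The oxygen on C7 stays as the carbonyl oxygen of the product. The one thing changed is the aryl group on C4, an atom that gains a bond. In the 3,5-difluorophenyl member that ring has a fluorine on each of the two positions meta to C4. In the 2-chlorophenyl member it has one chlorine, on the ring carbon right beside the one that holds C4. Each product is a beta-lactone, a four-membered ring of three carbons and one oxygen. Its ring runs C5, C7, O1, C4, with the methyl group on C5 and the aryl group on C4.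

A gap is called only where it is larger than 1.0 kcal/mol; both members' barriers are counted from the separated molecules; the numbers compared are electronic energies in the gas phase; one set of geometries, from B3LYP-D3(BJ)/def2-SVP, serves both levels.

For the 3,5-difluorophenyl member the barrier at M06-2X/def2-TZVP is 24.7 kcal/mol, for the 2-chlorophenyl member it is 22.7 kcal/mol, a gap of 2.0 kcal/mol with the 2-chlorophenyl member as the lower.

At ωB97M-V/def2-TZVP the calculation gives 24.3 kcal/mol for the 3,5-difluorophenyl member and 22.1 kcal/mol for the 2-chlorophenyl member, a gap of 2.2 kcal/mol with the 2-chlorophenyl member as the lower.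

From M06-2X/def2-TZVP to ωB97M-V/def2-TZVP the 3,5-difluorophenyl member's barrier moves by -0.4 kcal/mol and the 2-chlorophenyl member's by -0.6 kcal/mol; the gap between the two, counted as the 2-chlorophenyl member's barrier less the 3,5-difluorophenyl member's, changes from -2.0 kcal/mol to -2.2 kcal/mol, by 0.2 kcal/mol.

Taking the counted pairs of the class together, 461 pairs of 357 reactions, the same change of level moves a barrier by 1.0 kcal/mol in the median and a pair's gap by 0.2 kcal/mol, sizes without sign; eight of ten gaps move by 0.6 kcal/mol or less; of the 335 pairs whose gap is called at M06-2X/def2-TZVP, the order is kept at ωB97M-V/def2-TZVP by 322, turned round by none and too close to call for 13; this pair is among those counted.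

If a further pair of this class is in question, take the gap at M06-2X/def2-TZVP as the estimate of the gap at ωB97M-V/def2-TZVP, usually to within 0.6 kcal/mol; the barriers themselves move at least twice as far: 1.0 kcal/mol in the median against 0.2 kcal/mol; these numbers are on the change of level alone, not on how true either level is.

The gap of this pair moves by 0.2 kcal/mol, which lies within the 0.6 kcal/mol of eight in ten; the 2-chlorophenyl member has the lower barrier at M06-2X/def2-TZVP and at ωB97M-V/def2-TZVP alike: the order holds.

How often such an estimate holds was counted on some computed cases of the class; for further cases it may hold less often.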